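Look at the reaction as drawn, `Fc1ccc([N:9]=[N+:4]=[N-:5])cc1.c1csc([C:7]#[CH:6])c1>>Fc1ccc(-[n:9]2[n:4][n:5][cH:6][c:7]2-c2cccs2)cc1`, and name the bonds you have to make: N9-C7 and N5-C6. What has to be broken? No pair of atoms comes apart, yet three bonds enter the new ring from other settings: C7-C6 is a triple bond in the starting material, and N9-N4 and N4-N5 sit in the chain of three nitrogens. N9 carries the fluorinated benzene ring, N5 is the end of the chain, C7 carries the thiophene ring and C6 carries the hydrogen. The drawn product has a new ring of five atoms.

As drawn, from left to right, this step is a 1,3-dipolar cycloaddition of an azide to an alkyne.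

The saddle point and the minima on both sides were optimised at B3LYP-D3(BJ)/def2-SVP, in gas phase. Every other level you meet today is a single point on those geometries. So what are your questions? How high is the barrier at each level, and how far apart do the levels put it? What follows is electronic energy at B3LYP-D3(BJ)/def2-SVP in the gas phase, with each barrier counted from the separated molecules, wherever nothing else is named.

Take the shifts before the heights. Swap only the basis set: with B3LYP-D3(BJ)/def2-SVP as the reference, B3LYP-D3(BJ)/6-31G(d)//B3LYP-D3(BJ)/def2-SVP gives a barrier, counted from the separated molecules, that is 1.8 kcal/mol lower, in electronic energy in the gas phase. Now keep that basis set and bring in another functional: with B3LYP-D3(BJ)/def2-SVP as the reference, M06-2X/6-31G(d)//B3LYP-D3(BJ)/def2-SVP gives a barrier, counted from the separated molecules, that is 5.4 kcal/mol higher, in electronic energy in the gas phase. Go back to the original basis set with a third functional: with B3LYP-D3(BJ)/def2-SVP as the reference, ωB97X-D/def2-SVP//B3LYP-D3(BJ)/def2-SVP gives a barrier, counted from the separated molecules, that is 5.1 kcal/mol higher, in electronic energy in the gas phase. The fourth level is a new pairing of functional and basis set: with B3LYP-D3(BJ)/def2-SVP as the reference, ωB97M-V/def2-TZVP//B3LYP-D3(BJ)/def2-SVP gives a barrier, counted from the separated molecules, that is 6.9 kcal/mol higher, in electronic energy in the gas phase.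

And the heights themselves? The reference comes with a barrier that comes to 12.0 kcal/mol above the separated molecules, in electronic energy at B3LYP-D3(BJ)/def2-SVP in the gas phase. Swapping the basis set leaves you with a barrier that comes to 10.2 kcal/mol above the separated molecules, in electronic energy at B3LYP-D3(BJ)/6-31G(d)//B3LYP-D3(BJ)/def2-SVP in the gas phase. The second single point in the line offers a barrier that comes to 17.4 kcal/mol above the separated molecules, in electronic energy at M06-2X/6-31G(d)//B3LYP-D3(BJ)/def2-SVP in the gas phase. The third brings a barrier that comes to 17.1 kcal/mol above the separated molecules, in electronic energy at ωB97X-D/def2-SVP//B3LYP-D3(BJ)/def2-SVP in the gas phase. The fourth closes the line with a barrier that comes to 18.9 kcal/mol above the separated molecules, in electronic energy at ωB97M-V/def2-TZVP//B3LYP-D3(BJ)/def2-SVP in the gas phase.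

Now look at the two ends of the step, and keep the same order of levels. The reference has a reaction energy of -69.7 kcal/mol between the separate, relaxed molecules of the two sides, in electronic energy at B3LYP-D3(BJ)/def2-SVP in the gas phase. The swapped basis set brings a reaction energy of -71.8 kcal/mol between the separate, relaxed molecules of the two sides, in electronic energy at B3LYP-D3(BJ)/6-31G(d)//B3LYP-D3(BJ)/def2-SVP in the gas phase. Next in the line you find a reaction energy of -74.7 kcal/mol between the separate, relaxed molecules of the two sides, in electronic energy at M06-2X/6-31G(d)//B3LYP-D3(BJ)/def2-SVP in the gas phase. The third single point offers a reaction energy of -76.6 kcal/mol between the separate, relaxed molecules of the two sides, in electronic energy at ωB97X-D/def2-SVP//B3LYP-D3(BJ)/def2-SVP in the gas phase. The fourth has a reaction energy of -70.9 kcal/mol between the separate, relaxed molecules of the two sides, in electronic energy at ωB97M-V/def2-TZVP//B3LYP-D3(BJ)/def2-SVP in the gas phase.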